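On the nitrile sulfide `Brc1ccc([C:2]#[N+:4][S-:1])cc1`, the carbon C2 carries a para-bromophenyl ring; along the chain from C2 stand N4, with a formal positive charge, and then S1, with a formal negative charge. On the alkyne `CC(C)(C)[C:8]#[CH:6]`, C8 carries a tert-butyl group, and C6, the terminal carbon of the triple bond, carries a hydrogen. The reaction as drawn is `Brc1ccc([C:2]#[N+:4][S-:1])cc1.CC(C)(C)[C:8]#[CH:6]>>CC(C)(C)[c:8]1[c:2](-c2ccc(Br)cc2)[n:4][s:1][cH:6]1`. As drawn, from left to right, this step is a 1,3-dipolar cycloaddition of a nitrile sulfide to an alkyne.

Two bonds form. C2-C8 joins the carbon that holds the bromophenyl ring to the carbon that holds the tert-butyl group. S1-C6 joins the sulfur end of the nitrile sulfide to the hydrogen-bearing end of the alkyne. C2-N4 is drawn as a triple bond in the nitrile sulfide and C8-C6 as a triple bond in the alkyne; in the product `CC(C)(C)[c:8]1[cH:6][s:1][n:4][c:2]1-c1ccc(Br)cc1` each is a bond of the new ring. That ring has five atoms, running C8, C2, N4, S1, C6, and N4 and S1 carry no formal charge in it. The bromophenyl ring and the tert-butyl group stand on neighbouring ring atoms, and the hydrogen on C6 stands next to the sulfur.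

One level serves throughout, B3LYP-D3(BJ)/def2-SVP, and the energies are electronic; each barrier stands above the separated molecules; nothing was optimised in a solvent model: the gas-phase geometries are kept, and the energy in such a model is computed on them as they are. For this step a barrier of 12.3 kcal/mol in the gas phase stands beside one of 13.7 kcal/mol in a conductor-like polarizable continuum model of toluene; the shift with the change of medium is +1.4 kcal/mol. Looking at all 413 counted steps of this class, the median of the shifts is +1.3 kcal/mol, and +1.0 kcal/mol to +2.0 kcal/mol is the span of eight in ten; this step is one of the counted; it lies within that span. For a further step that belongs to this class, to get the barrier in the conductor-like model of toluene, add 1.3 kcal/mol to the one in the gas phase, plus or minus 0.7 kcal/mol, the farthest that the span runs from its median; the margin speaks of the shift alone and leaves open whether the continuum model is right; more than half of the median shift is margin here (0.7 kcal/mol of 1.3 kcal/mol): the direction carries to a further step, the size much less so. Taking this step as the case, 12.3 kcal/mol plus 1.3 kcal/mol is 13.6 kcal/mol, while the conductor-like model of toluene gives 13.7 kcal/mol, and that leaves 0.1 kcal/mol, inside the margin; the barrier in the gas phase, left as it is, lies 1.4 kcal/mol from the value computed in the conductor-like model of toluene.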